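The structures as drawn already say where the change lies. The dipole `O=C1CC[N+:7](=[CH2:8])[N-:4]1` has a five-membered ring that holds N4 and N7 side by side, with a formal negative charge on N4, a formal positive charge on N7, and the methylene carbon C8 double-bonded to N7. The ring carbonyl stands on N4. The alkene is `CN(C)C(=O)[CH:1]=[CH2:3]` in one member, with the dimethylcarbamoyl group on C1, and `COB(OC)[CH:1]=[CH2:3]` in the other, with the dimethoxyboryl group on C1. In both alkenes C3 is a bare methylene end. The first member is drawn as `O=C1CC[N+:7](=[CH2:8])[N-:4]1.CN(C)C(=O)[CH:1]=[CH2:3]>>CN(C)C(=O)[C@H:1]1[N:4]2C(=O)CC[N:7]2[CH2:8][CH2:3]1`. Two bonds form, C8-C3 and N4-C1, and a second five-membered ring closes. C8-N7 and C3-C1 each drop to a single bond. The one change therefore sits directly on an atom that gains a bond.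

The forecaster reasoned that the amide nitrogen would blunt the pull of the carbonyl on the alkene. It expected the boron p orbital to lower the acceptor level of the alkene. The forecaster pictured the lone pair on N4 reaching that boron orbital as N4-C1 develops; the amide should offer no such dative contact. The forecaster concluded that the dimethoxyboryl member would have the lower barrier; it guessed the size of the gap as well.

Energies are given in electronic energy at ωB97M-V/def2-TZVP//B3LYP-D3(BJ)/def2-SVP in the gas phase and a barrier is counted from the separated molecules, unless something else is named. The blind forecast that the dimethoxyboryl member would have the lower barrier does not hold: the barrier in electronic energy above the separated molecules at ωB97M-V/def2-TZVP//B3LYP-D3(BJ)/def2-SVP in the gas phase for the dimethylcarbamoyl member, -1.4 kcal/mol, is lower than that for the dimethoxyboryl member, 1.9 kcal/mol. Now the size of the separation. The blind forecast of 3.0 kcal/mol for the gap by which the dimethoxyboryl member would lie below the other, both barriers taken in electronic energy above the separated molecules at ωB97M-V/def2-TZVP//B3LYP-D3(BJ)/def2-SVP in the gas phase, came out 6.3 kcal/mol too large. In the calculation, the barrier in electronic energy above the separated molecules at ωB97M-V/def2-TZVP//B3LYP-D3(BJ)/def2-SVP in the gas phase of the dimethoxyboryl member lies 3.3 kcal/mol above that of the dimethylcarbamoyl member.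

Next come the two transition states. The charges are IAO charges and the bond orders are of Wiberg's kind, in the IAO basis, at B3LYP-D3(BJ)/def2-SVP. The varied group stands on C1. The bond to ask about next is N4-C1, then C8-C3. The two members are about the same in the C8-C3 distance, the N4-C1 distance, the charge on C8, the charge on N4 and the charge on C3, all at the transition state. Within each member, C8-C3 is further along than N4-C1 at the transition state of the dimethylcarbamoyl member, and at the transition state of the dimethoxyboryl member, N4-C1 is less advanced than C8-C3. The transition state is early in both members. At the atom that carries the group, the charge on C1 at the transition state of the dimethylcarbamoyl member, -0.17 e, is more positive than that at the transition state of the dimethoxyboryl member, -0.25 e.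

The step ends in the fused product, `CN(C)C(=O)[C@@H]1CCN2CCC(=O)N12` for the dimethylcarbamoyl member and `COB(OC)[C@@H]1CCN2CCC(=O)N12` for the dimethoxyboryl member. For these two ends, the reaction energy in electronic energy between the separate, relaxed molecules of the two sides at ωB97M-V/def2-TZVP//B3LYP-D3(BJ)/def2-SVP in the gas phase for the dimethylcarbamoyl member, -47.4 kcal/mol, is lower than that for the dimethoxyboryl member, -45.9 kcal/mol. Beside the barriers named so far stands a second pair: the barrier in electronic energy above the separated molecules at B3LYP-D3(BJ)/def2-SVP in the gas phase for the dimethylcarbamoyl member, -8.4 kcal/mol, is lower than that for the dimethoxyboryl member, -5.1 kcal/mol.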